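`Cl[C:3]1=[CH:7]CC[CH:9]=[CH:6]1.O=C[CH:1]=[CH2:5]`

Both reactions start from the same diene, `Cl[C:3]1=[CH:7]CC[CH:9]=[CH:6]1`, with its chlorine on C3, and they differ only in the group on C1 of the partner: formyl in `[CH2:5]=[CH:1]C=O`, nitro in `[CH2:5]=[CH:1][N+](=O)[O-]`. That group sits directly on a reacting atom. Two bonds form, C7-C1 and C9-C5, and the reacting atoms make up a ring of six atoms. C3-C6 rises to a double bond, while C7-C3, C6-C9 and C1-C5 each drop to a single bond.

The forecaster reasoned that the barrier would depend mainly on how strongly the group on C1 would lower the acceptor orbital of the partner. It also reasoned that the group would need to take up the charge drifting in from the diene. The forecaster judged that the nitro group would withdraw more strongly than the formyl group. The forecaster expected the nitro member to have the lower barrier and guessed a figure for the gap.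

Barriers are counted from the separated molecules; unless something else is named they are given in electronic energy, in the gas phase, at ωB97M-V/def2-TZVP//B3LYP-D3(BJ)/def2-SVP. The blind forecast that the nitro member would have the lower barrier holds: the barrier in electronic energy above the separated molecules at ωB97M-V/def2-TZVP//B3LYP-D3(BJ)/def2-SVP in the gas phase for the formyl member, 17.7 kcal/mol, is higher than that for the nitro member, 15.9 kcal/mol. On the size of the gap, the blind forecast of 3.0 kcal/mol for the gap by which the nitro member would lie below the other, both barriers taken in electronic energy above the separated molecules at ωB97M-V/def2-TZVP//B3LYP-D3(BJ)/def2-SVP in the gas phase, came out 1.2 kcal/mol too large, which counts as a hit. From the formyl member to the nitro member, the barrier in electronic energy above the separated molecules at ωB97M-V/def2-TZVP//B3LYP-D3(BJ)/def2-SVP in the gas phase of the nitro member lies 1.8 kcal/mol below that of the formyl member.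

The transition states come next, beginning with C7-C1, the bond that forms at the carbon carrying the group. The bond orders are of Wiberg's kind, in the IAO basis, at B3LYP-D3(BJ)/def2-SVP. The two members are about the same in the mean share of their change in bond order that the two forming bonds have made and the share of its change in bond order that C7-C1 has made, all at the transition state. The transition state is early in both members. The other forming bond, C9-C5, joins C5, the carbon next to C1. The share of its change in bond order that C9-C5 has made at the transition state of the nitro member, 38%, is smaller than that at the transition state of the formyl member, 44%. At the transition state of the formyl member, C7-C1 is less advanced than C9-C5.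

How evenly do the two forming bonds change? The synchronicity at the transition state of the formyl member, 0.70, is smaller than that at the transition state of the nitro member, 0.80.

The step ends in the bicyclic products `O=C[C@@H]1C[C@@H]2C=C(Cl)[C@H]1CC2` and `O=[N+]([O-])[C@@H]1C[C@@H]2C=C(Cl)[C@H]1CC2`. Between the two sides of each reaction, the reaction energy in electronic energy between the separate, relaxed molecules of the two sides at ωB97M-V/def2-TZVP//B3LYP-D3(BJ)/def2-SVP in the gas phase for the nitro member, -42.9 kcal/mol, is lower than that for the formyl member, -38.2 kcal/mol. Taken at the geometry's own level, the barrier in electronic energy above the separated molecules at B3LYP-D3(BJ)/def2-SVP in the gas phase for the formyl member, 10.0 kcal/mol, is higher than that for the nitro member, 8.2 kcal/mol.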